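In `CC(C)(C)[N+:9](=[CH2:6])[O-:7]` a tert-butyl group sits on N9, and N9 also carries O7 and the methylene carbon C6. N9 bears the formal positive charge, O7 the formal negative charge, and C6 is joined to N9 by a double bond. In `C[Se][CH:2]=[CH2:4]` a methylseleno group sits on C2, which holds one hydrogen and a double bond to C4; C4 is a methylene end with no further substituent. The reaction as drawn is `CC(C)(C)[N+:9](=[CH2:6])[O-:7].C[Se][CH:2]=[CH2:4]>>C[Se][C@H:2]1[CH2:6][N:9](C(C)(C)C)[O:7][CH2:4]1`. As drawn, from left to right, this step is a 1,3-dipolar cycloaddition of a nitrone to an alkene. Reading the two sides against each other, C6 is bonded to C2 in the product and O7 to C4, so two bonds form. C6-N9 drops to a single bond, and C2-C4 drops to a single bond. The ring that results holds C2, C6, N9, O7 and C4, five atoms in all, with the tert-butyl group still on N9 and the methylseleno group still on C2. In this ring O7 stands between N9 and C4, and C6 stands between N9 and C2. The drawn product specifies the configuration at C2. The transition state is exo, the reference group being the methylseleno group.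

Energies and bond orders along the path each need a convention. The setting, unless another is named: electronic energy, B3LYP-D3(BJ)/def2-SVP, the gas phase, with a barrier measured from the complex of the two partners. The bond orders are of Wiberg's kind, in the IAO basis. Along the path the bonds change in one stage. The atoms to read are C6 and C2, and O7 and C4. 1% into the stretch of the path in which the bonds change, the electronic energy at B3LYP-D3(BJ)/def2-SVP in the gas phase stands at 8.1 kcal/mol above the complex of the two partners; C6-C2 is 2.78 Å long (bond order 0.05), O7-C4 is 2.54 Å long (0.06). Where does the transition state lie? The transition state comes at 52% of the stretch of the path in which the bonds change. How far have the two forming bonds, C6-C2 and O7-C4, changed at the transition state? The two forming bonds have made 42% of their change in bond order at the transition state, on average: by that measure (under 40% early, over 60% late) it is central; where it lies on the way, in per cent of the stretch, is another measure. How high is the barrier? The calculation gives a 20.5 kcal/mol barrier in electronic energy above the complex of the two partners at B3LYP-D3(BJ)/def2-SVP in the gas phase, alongside a 22.2 kcal/mol barrier in electronic energy above the complex of the two partners at ωB97M-V/def2-TZVP//B3LYP-D3(BJ)/def2-SVP in the gas phase. Attention returns to C6 and C2, and to O7 and C4. 52% into the stretch of the path in which the bonds change, the electronic energy at B3LYP-D3(BJ)/def2-SVP in the gas phase stands at 20.5 kcal/mol above the complex of the two partners; C6-C2 is 2.13 Å long (bond order 0.43), O7-C4 is 2.08 Å long (0.39). From the point at 52% of that stretch the energy has 37.4 kcal/mol yet to fall to the minimum at the product end of the path. The step comes out with a reaction energy of -16.9 kcal/mol in electronic energy between the minima at the two ends of the path at B3LYP-D3(BJ)/def2-SVP in the gas phase.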